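`CCC(=O)[C:6]1=[CH:9][CH:4]=[CH:7][C@@H:8]1[SiH3:1]`

Study note on a silyl group and a ring. Start with what hangs on the ring. C8 carries a silyl group and one hydrogen, and it is the one ring carbon with four single bonds. C6, its neighbour, carries the propanoyl group: the carbonyl carbon sits directly on the ring, with the ethyl group on the other side of the carbonyl. C9, C4 and C7 each carry one hydrogen. Written out, the step is `CCC(=O)[C:6]1=[CH:9][CH:4]=[CH:7][C@@H:8]1[SiH3:1]>>CCC(=O)[C:6]1=[CH:8][C@@H:7]([SiH3:1])[CH:4]=[CH:9]1`.

Walk around the ring on the left side. It has five carbons: C6, C9, C4, C7, C8 and back to C6. C9-C6 and C7-C4 are the double bonds, and C4-C9 is the single bond between them. C8-C6 is single as well. The right side has the same five carbons joined in the same sequence, and the silyl group stands on C7, the other ring neighbour of C8. Each of these two carbons keeps its own hydrogen. Each side has one stereocentre: C8 on the left, C7 on the right.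

So what has to happen? Si1-C8 breaks and Si1-C7 forms. Silicon ends up on the neighbouring ring carbon, and the ring skeleton itself stays whole. The double bonds have to shift as well. C7-C4 drops to a single bond and C9-C6 drops to a single bond, while C8-C6 rises to a double bond and C4-C9 rises to a double bond. The count is one bond formed, one broken and four changing order. The propanoyl group stands on C6 on both sides, and C6 is a double-bond carbon on both sides, with its partner changing from C9 to C8.

Reading the drawing gets me as far as this list of bonds; how high the barrier stands is a question for the calculation.

No structure was relaxed in a solvent: each number there rests on single points at the gas-phase geometries and is set against the gas phase; energies are electronic, at B3LYP-D3(BJ)/def2-SVP, the barrier counted from the minimum at the reactant end of the path; 0.5 kcal/mol or less counts as about the same. The calculation gives a barrier of 15.1 kcal/mol in the gas phase. Acetonitrile lowers the barrier by 0.7 kcal/mol in the conductor-like model and lowers it by 0.6 kcal/mol in SMD. Toluene lowers the barrier by 0.4 kcal/mol in the conductor-like model and lowers it by 0.3 kcal/mol in SMD: both count as about the same as in the gas phase. Between the two solvents in the conductor-like model the barrier differs by 0.3 kcal/mol, which counts as about the same. The charges are IAO charges. The labelled atoms as drawn are the silicon Si1 and the ring carbons C4, C6, C7, C8 and C9, and the bonds that change at them are Si1-C7, Si1-C8, C8-C6, C4-C9, C7-C4 and C9-C6. At the transition state the labelled atoms bear about as much charge, signs aside, as at the reactant end of the path: within 0.10 e. Of every 100 of the 8,461 steps computed alike whose labelled atoms bear about as much charge, signs aside, at the transition state, within 0.10 e, acetonitrile in the conductor-like model lowers the barrier in 54, leaves it about the same in 33 and raises it in 13: this step is one of the 54 with the lower barrier; in SMD acetonitrile lowers this step's barrier.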